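`C/[N+:4]([CH2-:10])=[CH:8]/[C:5](C)=[O:2].C[C:6]#[C:3]CC#N>>C[N:4]1[CH2:10][C:3](CC#N)=[C:6](C)[C@H:8]1[C:5](C)=[O:2]`

`C=C/[CH:8]=[N+:4](/C)[CH2-:10].C[C:6]#[C:3]CC#N>>C=C[C@H:8]1[N:4](C)[CH2:10][C:3](CC#N)=[C:6]1C`

Taken from left to right as drawn, the one reaction is a 1,3-dipolar cycloaddition of an azomethine ylide to an alkyne and so is the other.

Both the acetyl member and the vinyl member take the same alkyne, with a methyl group on C6 and a cyanomethyl group on C3, and both take an ylide with the same core: a methyl-bearing N4 bonded to the methylene carbon C10 and to C8. Each left-hand side holds two separate molecules, the ylide and the alkyne, with a positive charge on N4 and a negative charge on C10. Each right-hand side holds one neutral molecule with a ring of five atoms: N4, C10, C3, C6 and C8. That ring has two new bonds, C8-C6 and C10-C3. C6-C3, a triple bond on the left, drops to a double bond, and C8-N4, drawn double on the left, drops to a single bond. No bond is lost outright. The one group that is changed stands on C8: an acetyl group in the acetyl member, joined through its carbonyl carbon C5, and a vinyl group in the vinyl member. On the left-hand side it sits directly on C8, one of the atoms whose bonds change, and on the right-hand side it sits on that same atom, now a ring carbon.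

Only the kind of energy changes; level and medium stay B3LYP-D3(BJ)/def2-SVP and the gas phase; reactants and products keep the structures optimised at B3LYP-D3(BJ)/def2-SVP, where their harmonic frequencies are computed as well; right-hand side less left-hand side, taken between the separate, relaxed molecules of the two sides: that is either member's reaction energy; reaction energies are ranked with their signs, the more negative being the lower, and not ranked at 1.0 kcal/mol or less apart; free energy is meant at 298.15 K, with each molecule as an ideal gas at 1 atm; where two molecules become one, the free motion of two is traded for vibration in one, and the entropy so lost puts the reaction energy in free energy above the electronic one.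

For the reaction energy in electronic energy the calculation returns -69.4 kcal/mol for the acetyl member and -78.3 kcal/mol for the vinyl member, so that the vinyl member lies 8.9 kcal/mol lower.

Taken in free energy, the reaction energy is -52.0 kcal/mol in the acetyl member's case and -58.7 kcal/mol in the vinyl member's: a difference of 6.7 kcal/mol, and the vinyl member lies lower.

The difference, the vinyl member's reaction energy less the acetyl member's, is itself a reaction energy: that of a formal exchange, the vinyl member's reaction run forwards and the acetyl member's run backwards.

The step from electronic energy to free energy changes the reaction energy of the acetyl member by +17.4 kcal/mol and that of the vinyl member by +19.6 kcal/mol; that takes the difference from -8.9 kcal/mol to -6.7 kcal/mol: a change of 2.2 kcal/mol.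

The count for this class covers 545 pairs built from 374 reactions: the median sizes are 17.7 kcal/mol for the shift of a reaction energy and 0.7 kcal/mol for the change of a difference; in eight pairs out of ten the change stays at 1.6 kcal/mol or less; a lower member can be named in electronic energy in 468 pairs: in free energy the same member is lower in 429, the other in none, and the call is too close in 39; that count includes this pair.

If the pair is a new one of this class, no correction is applied: the difference in electronic energy is taken over in free energy, and eight times out of ten that misses by 1.6 kcal/mol or less; of the 468 ranked pairs the ranking survives in 429; single reaction energies are shifted at least twice as much, 17.7 kcal/mol against 0.7 kcal/mol in the median; what is measured is the change of the kind of energy, not the error of the harmonic treatment.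

This pair: a change of 2.2 kcal/mol in the difference, outside the 1.6 kcal/mol that covers eight pairs in ten; the ranking is the same both times: the vinyl member lies lower in electronic energy and in free energy.

How often such an estimate holds was counted on some computed cases of the class; for further cases it may hold less often.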